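Take the reaction as drawn, and read off the groups on its reacting atoms: `C=C/[CH:4]=[N+:8](/C)[O-:7].C1CC1[C:6]#[CH:5]>>C=C[C@H:4]1[N:8](C)[O:7][C:6](C2CC2)=[CH:5]1`. As drawn, from left to right, this step is a 1,3-dipolar cycloaddition of a nitrone to an alkyne. What sits at C4 in the nitrone? A vinyl group and one hydrogen. N8 carries a methyl group and the formal positive charge, and its neighbour O7 carries the formal negative charge. And in the alkyne? C6 bears a cyclopropyl group, and the terminal carbon C5 bears one hydrogen. Which bonds must form? Two: C4-C5 forms between the nitrone carbon and the hydrogen-bearing carbon of the alkyne, and O7-C6 forms between the oxygen and the cyclopropyl-bearing carbon. What becomes of the multiple bonds? The double bond C4-N8 drops to a single bond, and C5-C6, a triple bond in the alkyne, stands as a double bond in the product. The product has a ring of five atoms: C4, C5, C6, O7 and N8. C4 now holds four different partners, namely the vinyl group, hydrogen, N8 and C5, and the drawing gives it one configuration. Every structure stays as optimised in the gas phase; a solvent model changes the energy alone; one level serves throughout, B3LYP-D3(BJ)/def2-SVP, and the energies are electronic; every barrier is taken from the separated molecules. For this step a barrier of 11.4 kcal/mol in the gas phase stands beside one of 15.4 kcal/mol in a conductor-like polarizable continuum model of acetonitrile; the shift with the change of medium is +4.0 kcal/mol. Among the steps counted for the class, 473 in all, a median shift of +3.8 kcal/mol is found, and a span of +2.3 kcal/mol to +5.1 kcal/mol for eight of ten; this step, itself counted, lies within that span. When a further step of the class is taken up, to get the barrier in the conductor-like model of acetonitrile, add 3.8 kcal/mol to the one in the gas phase; the margin that goes with the estimate is 1.5 kcal/mol (so far does the span reach from its median); the margin takes up the spread of the shift: how near a continuum model comes to a real solvent is another matter. For the step at hand, 11.4 kcal/mol plus 3.8 kcal/mol gives 15.2 kcal/mol; in the conductor-like model of acetonitrile the calculation finds 15.4 kcal/mol, so that 0.2 kcal/mol lies between the two, inside the margin; without the 3.8 kcal/mol of the rule the gap is 4.0 kcal/mol.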